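How high is the barrier here? We turn to the drawing.

`O=C(Oc1c(C)c(c2c(c1C)CC[C@@:7]([C:8](=O)[N:2]1[CH2:6][CH2:3][N:5](c3nc(N4CCCC4)nc(N4CCCC4)c3)[CH2:1][CH2:4]1)(O2)C)C)C`

The moving part is the ring C4-C1-N5-C3-C6-N2, closed by the bond N2-C4. The step is a piperazine ring leaving its chair. N2 carries the carbonyl carbon C8, which joins C7 of the chroman, and N5 carries a pyrimidine bearing a pair of pyrrolidine rings. The energies and geometries were produced by OrbMol v2 (a neural network potential).

The forecaster began with the nitrogens, judging N2 held almost flat by the amide and N5 largely flattened by donating into the electron-rich pyrimidine, though more willing to pyramidalise than N2. Leaving the chair demanded eclipsing, and the forecaster placed the dearest eclipsing along C4-C1 and C3-C6, which resembled the bonds of cyclohexane. The carbon–nitrogen bonds seemed cheaper, as flattened nitrogens carried fewer substituents to eclipse, which put the barrier somewhat under that of cyclohexane. Other effects pushed back: twisting about N2 disturbed the amide, and the quaternary C7 pressed on C4 or C6. That crowding already existed in the chair, the forecaster reasoned, so the twisted form might even relieve part of it. The aryl group on N5 was thought to stay pseudo-equatorial and add little, and the chroman was left as a spectator. The forecast settled on a transition state like a half-chair, flattened around C4-C1 or C3-C6, with a barrier just under the cyclohexane value.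

Now we follow the calculation along the path. From the chair the ring passes to a twist-boat. The sum of the three bond angles at N2 moves from about 360° through 355° at the top of the barrier to about 360°. The twist about C8-N2 (zero when flat) measures about 20° at the top of the barrier. The potential was trained to match ωB97M-V with def2-TZVPD. At the top of the barrier the total pucker of the ring comes to 0.60 Å; it is 0.54 Å in the chair and 0.78 Å in the twist-boat. Then we turn to the energies. The scale is gas-phase electronic energy, from the starting form. We find a 5.9 kcal/mol barrier. The path began from a single initial conformer. The end lies at 0.2 kcal/mol against the start, which counts as level. For the barrier the forecast was 9.8 kcal/mol, 3.9 kcal/mol too high. The step stops before the opposite chair, which was not calculated.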